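Groups on the reacting atoms, straight off the drawing: `C[C@@H:3]1[CH:6]=[C:9](Br)[CH2:7][C:5](=O)[O:4]1>>C/[CH:3]=[CH:6]/[C:9](Br)=[CH2:7].O=[C:5]=[O:4]`.

The step drawn here, read from left to right, is a retro-hetero-Diels-Alder loss of carbon dioxide from a 3,6-dihydro-2-pyranone to a diene.

The reactant is a six-membered ring of C3, C6, C9, C7, C5 and O4. C3 carries a methyl group and a hydrogen and is a stereocentre. C9 carries the bromine and shares the ring double bond with C6. C7 is a methylene, and C5 is the carbonyl carbon of the ester group, bonded to the ring oxygen O4. Two bonds break: C7-C5 and C3-O4. C7-C9 rises to a double bond, C6-C3 rises to a double bond, and C9-C6 drops to a single bond. O4-C5 rises to a double bond, and C5 leaves as carbon dioxide. The diene is an open chain with a methylene end at C7, and its methyl group and C9 are drawn trans across C6-C3.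

Every barrier is taken from the reactant at its lowest located minimum; barriers are told in electronic energy, at B3LYP-D3(BJ)/def2-SVP; no structure was relaxed in a solvent model: each such model acts on the gas-phase geometries as they are. This step has a barrier of 35.2 kcal/mol in the gas phase and one of 32.3 kcal/mol in a conductor-like polarizable continuum model of acetonitrile; the shift with the change of medium is -2.9 kcal/mol. Among the steps counted for the class, 493 in all, eight of ten shifts lie from -4.2 kcal/mol to -0.8 kcal/mol, around a median of -2.4 kcal/mol; this step is one of the counted; it lies within that span. When a further step of the class is taken up, the barrier in the conductor-like model of acetonitrile is estimated as the one in the gas phase less 2.4 kcal/mol, in most cases within 1.8 kcal/mol (so far does the span reach from its median); the margin takes up the spread of the shift: how near a continuum model comes to a real solvent is another matter; more than half of the median shift is margin here (1.8 kcal/mol of 2.4 kcal/mol): the direction carries to a further step, the size much less so. On the present step 35.2 kcal/mol less 2.4 kcal/mol comes out at 32.8 kcal/mol; the calculation in the conductor-like model of acetonitrile gives 32.3 kcal/mol, and that leaves 0.5 kcal/mol, inside the margin; had nothing been taken off, 2.9 kcal/mol would lie between the two.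

How often such an estimate holds was counted on some computed cases of the class; for further cases it may hold less often.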